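`[H]/[N:9]=[C:6](\O)[CH2:8][N:4]=O`

Two bonds carry this step: N9-N4 forms and C8-N4 breaks. The nitroso nitrogen N4 leaves the methylene carbon C8 and ends on the imine nitrogen N9. In the reactant `[H]/[N:9]=[C:6](\O)[CH2:8][N:4]=O`, C8 and N9 are both bonded to C6, which also bears the hydroxyl group.

What happens to the two bonds at C6? As drawn, C6-C8 rises to a double bond, and N9-C6 drops to a single bond. The product `O=[N:4][NH:9][C:6](O)=[CH2:8]` thus has a terminal methylene group, and N9 keeps its hydrogen while holding the nitroso group.

What shape does the saddle point take? N4 has to be in contact with C8 and N9 while both remain tied to C6. The reacting atoms N4, C8, C6 and N9 form a ring of four atoms at the transition state.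

How high is the barrier, and what is the energy of the product relative to the reactant? A convention is needed before any energy is named: the level is B3LYP-D3(BJ)/def2-SVP in the gas phase and the energies are given in electronic energy, unless something else is named; a barrier is counted from the minimum at the reactant end of the path. At the level of the geometries the result for this migration is a barrier of 32.0 kcal/mol in electronic energy above the minimum at the reactant end of the path at B3LYP-D3(BJ)/def2-SVP in the gas phase. Across the step there is a reaction energy of 1.2 kcal/mol in electronic energy between the minima at the two ends of the path at B3LYP-D3(BJ)/def2-SVP in the gas phase.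

What does the same saddle point give when the dispersion correction is left out? The single points yield a barrier of 32.5 kcal/mol in electronic energy above the minimum at the reactant end of the path at B3LYP/def2-SVP//B3LYP-D3(BJ)/def2-SVP in the gas phase. In the comparison, set against B3LYP-D3(BJ)/def2-SVP, B3LYP/def2-SVP//B3LYP-D3(BJ)/def2-SVP moves the barrier, counted from the minimum at the reactant end of the path, by 0.4 kcal/mol, which counts as about the same, both in electronic energy in the gas phase. For the two ends of the path the result is a reaction energy of 0.7 kcal/mol in electronic energy between the minima at the two ends of the path at B3LYP/def2-SVP//B3LYP-D3(BJ)/def2-SVP in the gas phase.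

What does the next level say, one that differs in its name on both sides of the slash? Here the nitroso shift has a barrier of 39.5 kcal/mol in electronic energy above the minimum at the reactant end of the path at M06-2X/def2-TZVP//B3LYP-D3(BJ)/def2-SVP in the gas phase. As for the difference, set against B3LYP-D3(BJ)/def2-SVP, M06-2X/def2-TZVP//B3LYP-D3(BJ)/def2-SVP raises the barrier, counted from the minimum at the reactant end of the path, by 7.5 kcal/mol, both in electronic energy in the gas phase. Between reactant and product there is a reaction energy of 2.9 kcal/mol in electronic energy between the minima at the two ends of the path at M06-2X/def2-TZVP//B3LYP-D3(BJ)/def2-SVP in the gas phase.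

And the remaining level? For the step it gives a barrier of 38.7 kcal/mol in electronic energy above the minimum at the reactant end of the path at ωB97M-V/def2-TZVP//B3LYP-D3(BJ)/def2-SVP in the gas phase. Reactant and product are separated by a reaction energy of 3.9 kcal/mol in electronic energy between the minima at the two ends of the path at ωB97M-V/def2-TZVP//B3LYP-D3(BJ)/def2-SVP in the gas phase. As for the barrier, set against B3LYP-D3(BJ)/def2-SVP, ωB97M-V/def2-TZVP//B3LYP-D3(BJ)/def2-SVP raises the barrier, counted from the minimum at the reactant end of the path, by 6.7 kcal/mol, both in electronic energy in the gas phase.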